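`C[Si](C)(C)C[C:2]1=[CH:5][C:8](=O)[C:1]1(C)C`

Look first at what the drawing puts on the four-membered ring. C1 carries two methyl groups, C8 carries the carbonyl oxygen, C5 carries a single hydrogen, and C2 carries a trimethylsilylmethyl group. C2 and C5 are joined by the ring double bond, while C8 and C1 are the other two ring atoms, bonded to each other. Here is the reaction as drawn: `C[Si](C)(C)C[C:2]1=[CH:5][C:8](=O)[C:1]1(C)C>>C[Si](C)(C)C[C:2](=[C:1](C)C)[CH:5]=[C:8]=O`. The step drawn here, read from left to right, is an electrocyclic ring opening of a cyclobutenone to a vinylketene.

Which bonds change? C8-C1 breaks. C2-C1 rises to a double bond, C8-C5 rises to a double bond, and C5-C2 drops to a single bond. The oxygen stays on C8, which ends up as the middle carbon of the ketene unit. The methyl groups stay on C1, and the silicon-bearing group stays on C2.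

What would you expect from these structures alone, with no calculation at hand? The forecaster reasoned that the electrons would reorganise in one concerted pericyclic process with no intermediate. It expected the step to be close to thermoneutral in electronic energy, so the transition state should be roughly central. The forecaster judged that the two methyl groups on C1 and the silylmethyl group on C2 should lower the barrier of the unsubstituted ring somewhat.

Now to the calculation. The bond to watch is C8-C1, the one bond that the drawing breaks. The level is B3LYP-D3(BJ)/def2-SVP in the gas phase and the energies are given in electronic energy, unless something else is named; a barrier is counted from the minimum at the reactant end of the path. The charges are IAO charges and the bond orders are of Wiberg's kind, in the IAO basis. Look at C8-C1: 5% into the stretch of the path in which the bonds change, the electronic energy at B3LYP-D3(BJ)/def2-SVP in the gas phase stands at 15.8 kcal/mol above the minimum at the reactant end of the path; C8-C1 is 1.67 Å long (bond order 0.83).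

Where does the transition state lie? The transition state lies at 50% of the stretch of the path in which the bonds change. How high is it? The climb comes out as a 28.2 kcal/mol barrier in electronic energy above the minimum at the reactant end of the path at B3LYP-D3(BJ)/def2-SVP in the gas phase. Beside that figure stands a 31.5 kcal/mol barrier in electronic energy above the minimum at the reactant end of the path at ωB97M-V/def2-TZVP//B3LYP-D3(BJ)/def2-SVP in the gas phase. On the height, the blind forecast of 31.0 kcal/mol for the barrier in electronic energy above the minimum at the reactant end of the path at B3LYP-D3(BJ)/def2-SVP in the gas phase came out 2.8 kcal/mol too high.

Where is C8-C1 half changed? C8-C1 is half changed at 45% of the stretch of the path in which the bonds change. The blind forecast that the transition state would be central holds: judged by how far the bond changes have come, the transition state is central. As for the shape of the path, the forecast that the path would run in one stage holds: along the path the bonds change in one stage.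

Turn once more to C8-C1: 95% into the stretch of the path in which the bonds change, the electronic energy at B3LYP-D3(BJ)/def2-SVP in the gas phase stands at 18.7 kcal/mol above the minimum at the reactant end of the path; C8-C1 is 2.53 Å long (bond order 0.10). The point at 95% of that stretch is not the path's end: its energy stands 16.6 kcal/mol above the minimum at the product end of the path. The calculation closes with a reaction energy of 2.1 kcal/mol in electronic energy between the minima at the two ends of the path at B3LYP-D3(BJ)/def2-SVP in the gas phase.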